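Which bonds are new on the product side of the step below, which bonds change, and what sits at the reacting atoms?

In `C[c:9]1[n:4][n:8][cH:3][n:6][n:10]1.C[CH:7]=[CH2:2]>>C[C@:9]12[N:4]=[N:8][C@H:3]([N:6]=[N:10]1)[C@@H:7](C)[CH2:2]2`, a methyl group sits on the ring carbon C9 and a hydrogen on the ring carbon C3, while in the alkene a methyl group and a hydrogen sit on C7 and C2 is a methylene end.

The step drawn here, read from left to right, is a Diels-Alder reaction of an azine with an alkene or allene.

The ring molecule on the left is a tetrazine, a six-membered ring with the atoms C9, N4, N8, C3, N6 and N10 in that order, and its partner is propene. The right side holds one bicyclic molecule with C9 and C3 as its bridgeheads, and the three bridges between them are each two atoms long. Two bonds form. The new bond C9-C2 joins the ring carbon with the methyl group to the methylene end. The new bond C3-C7 joins the ring carbon with the hydrogen to the alkene carbon with the methyl group. C2-C7 drops to a single bond. C9-N4, C9-N10, N6-C3 and N8-C3 each drop to a single bond. N4-N8 rises to a double bond, and N10-N6 rises to a double bond. The product as drawn has a defined configuration at C9, C3 and C7.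

Both reaction energies are differences between the separate, relaxed molecules of the two sides, product side less reactant side; a single level serves throughout, B3LYP-D3(BJ)/def2-SVP in the gas phase, for geometries and harmonic frequencies too; throughout this class two molecules become one; 298.15 K, every species an ideal gas at 1 atm.

The electronic reaction energy of this step, -23.1 kcal/mol, becomes -3.9 kcal/mol in free energy: the correction amounts to +19.2 kcal/mol.

+15.9 kcal/mol is the entropy term by itself: two freely moving molecules have become one, which trades translation and rotation for vibration; zero-point energy and thermal enthalpy make up the other +3.3 kcal/mol of the correction.

For the 22,021 computed steps of whatever class in which two molecules become one, the largest with 28 non-hydrogen atoms, the correction has a median of +18.1 kcal/mol, and four in five lie between +16.1 kcal/mol and +19.7 kcal/mol; so a step of no known class is estimated by its electronic reaction energy plus 18.1 kcal/mol, with 2.0 kcal/mol as the margin. That margin comes from the classes counted, most of them cycloadditions, and does not hold for every class: many steps that join two molecules add only about 15 kcal/mol.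

For the 586 steps counted in this class alone the correction has a median of +18.7 kcal/mol and spans +17.4 kcal/mol to +20.2 kcal/mol in four cases of five; this step lies inside that range.

For a further step of the class: add 18.7 kcal/mol to its electronic reaction energy to obtain the one in free energy; margin 1.5 kcal/mol, that range's farthest reach from its median; the margins told here describe the correction's spread, not the reaction energy's accuracy.

For this step the count of molecules alone leads to -5.0 kcal/mol, the calculation to -3.9 kcal/mol: a gap of 1.1 kcal/mol, inside the count's margin of 2.0 kcal/mol.

By the class's rule the estimate is -23.1 kcal/mol plus 18.7 kcal/mol, or -4.4 kcal/mol: a gap of 0.5 kcal/mol to the computed -3.9 kcal/mol, inside that rule's margin of 1.5 kcal/mol; on this step the class's rule is the closer of the two.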